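Trust nothing that has not been drawn or computed, and begin at the reactant end of the path, where two separate molecules stand and no bond has started to change. The reaction as drawn is `c1csc([C:2]#[N+:1][O-:7])c1.C[C:4](CC#N)=[CH2:8]>>C[C@:4]1(CC#N)[C:2](c2cccs2)=[N:1][O:7][CH2:8]1`. In the molecule with the thiophene ring, C2 carries that ring and is tied to N1 by a triple bond, and N1 carries O7; the formal plus charge stands on N1, the formal minus charge on O7. In the other molecule, C4 carries a methyl group and a cyanomethyl group, and a double bond joins C4 to the methylene end C8. The step drawn here, read from left to right, is a 1,3-dipolar cycloaddition of a nitrile oxide to an alkene.

The molecule on the right of the arrow holds a ring of five atoms: C4, C2, N1, O7 and C8 in turn. Two bonds form, C2-C4 and O7-C8. C4-C8 drops to a single bond. C2-N1, a triple bond on the left of the arrow, is drawn double on the right. An arrow, though, is a claim: it carries no height and no place on the path. Both have to be asked for.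

To be plain about the ground rules, here the level is B3LYP-D3(BJ)/def2-SVP in the gas phase, energies are told in electronic energy and a barrier is measured from the complex of the two partners, save where something else is named. By bond order is meant the Wiberg bond order in the IAO basis, by charge the IAO charge. The bonds to watch are C2-C4 and O7-C8. How far apart do C2 and C4 stand, and O7 and C8, close to the start of the stretch in which the bonds change? Once 3% of the stretch of the path in which the bonds change lies behind, the electronic energy at B3LYP-D3(BJ)/def2-SVP in the gas phase has come to 13.0 kcal/mol above the complex of the two partners; C2-C4 measures 2.64 Å (bond order 0.05), O7-C8 measures 2.48 Å (0.06).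

Where does the transition state lie, counted along that stretch? 37% of the stretch of the path in which the bonds change lies before the transition state. And how high does it stand? The climb comes out as a 20.5 kcal/mol barrier at B3LYP-D3(BJ)/def2-SVP in the gas phase, in electronic energy, above the complex of the two partners. Right beside it stands a 23.0 kcal/mol barrier at ωB97M-V/def2-TZVP//B3LYP-D3(BJ)/def2-SVP in the gas phase, in electronic energy, above the complex of the two partners. By bond order, how far have C2-C4 and O7-C8 come at the transition state? The two forming bonds have made 30% of their change in bond order at the transition state, on average: by that measure (under 40% early, over 60% late) it is early; where it lies on the way, in per cent of the stretch, is another measure. The path runs in one stage.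

Look again at C2 and C4, and at O7 and C8. What do C2-C4 and O7-C8 measure on the far side of the transition state? Once 76% of the stretch of the path in which the bonds change lies behind, the electronic energy at B3LYP-D3(BJ)/def2-SVP in the gas phase has come to 0.8 kcal/mol above the complex of the two partners; C2-C4 measures 1.81 Å (bond order 0.77), O7-C8 measures 1.81 Å (0.72). At 76% of that stretch the path is not yet at its end: the energy there lies 31.5 kcal/mol above the minimum at the product end of the path. The step carries a reaction energy of -30.7 kcal/mol at B3LYP-D3(BJ)/def2-SVP in the gas phase, in electronic energy, between the minima at the two ends of the path. B3LYP-D3(BJ)/def2-SVP puts this step's reaction energy too high: on the same geometries ωB97M-V/def2-TZVP gives -40.1 kcal/mol.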